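The reaction `COC(=O)c1ccc([C:2]#[N+:3][N-:1][C:5](C)=[CH2:4])cc1>>COC(=O)c1ccc([C:2]2=[N:3][N:1]=[C:5](C)[CH2:4]2)cc1` asks for one new bond, C2-C4, and no bond is drawn as broken. Drawn orders change as well: C5-C4 drops to a single bond, N1-C5 rises to a double bond, and C2-N3 goes from a triple bond on the left to a double bond on the right. In the reactant, C2 carries the benzene ring with its ester group, N3 bears the positive charge and N1 the negative charge, and C5 holds a methyl group beside the methylene end C4. The product `COC(=O)c1ccc(C2=NN=C(C)C2)cc1` contains a five-membered ring.

What kind of step joins the two ends of this chain?

The step drawn here, read from left to right, is a 1,5-electrocyclisation of an N-vinyl nitrile imine.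

How high is the pass on the way to the ring, and does its height depend on what is counted? The level is ωB97M-V/def2-TZVP//B3LYP-D3(BJ)/def2-SVP in the gas phase and the energies are given in electronic energy, unless something else is named; a barrier is counted from the reactant at its lowest located minimum. For this closure the calculation finds a 13.9 kcal/mol barrier in electronic energy above the reactant at its lowest located minimum at ωB97M-V/def2-TZVP//B3LYP-D3(BJ)/def2-SVP in the gas phase.

Does that number stay put when other kinds of energy replace the bare electronic energy? Zero-point energy is the vibrational energy that a molecule keeps even in its lowest vibrational state. Including it gives a 13.2 kcal/mol barrier in electronic energy with zero-point energy above the reactant at its lowest located minimum at ωB97M-V/def2-TZVP//B3LYP-D3(BJ)/def2-SVP in the gas phase. Enthalpy brings a 12.6 kcal/mol barrier in enthalpy above the reactant at its lowest located minimum at ωB97M-V/def2-TZVP//B3LYP-D3(BJ)/def2-SVP in the gas phase. Free energy brings a 14.2 kcal/mol barrier in free energy (harmonic, 1 atm) above the reactant at its lowest located minimum at ωB97M-V/def2-TZVP//B3LYP-D3(BJ)/def2-SVP in the gas phase. A separate handling of the low modes gives a 13.8 kcal/mol barrier in free energy (low modes after Grimme, 1 atm) above the reactant at its lowest located minimum at ωB97M-V/def2-TZVP//B3LYP-D3(BJ)/def2-SVP in the gas phase. The standard state is the remaining term to change, and here the two treatments give a 14.2 kcal/mol barrier in free energy (harmonic, 1 M) above the reactant at its lowest located minimum at ωB97M-V/def2-TZVP//B3LYP-D3(BJ)/def2-SVP in the gas phase and a 13.8 kcal/mol barrier in free energy (low modes after Grimme, 1 M) above the reactant at its lowest located minimum at ωB97M-V/def2-TZVP//B3LYP-D3(BJ)/def2-SVP in the gas phase.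

The same walk can be made on the method that produced the geometries, where it comes as shifts. Going from electronic energy to electronic energy with zero-point energy at B3LYP-D3(BJ)/def2-SVP in the gas phase moves the barrier, counted from the reactant at its lowest located minimum, by 0.7 kcal/mol, which counts as about the same. Going from electronic energy to enthalpy at B3LYP-D3(BJ)/def2-SVP in the gas phase lowers the barrier, counted from the reactant at its lowest located minimum, by 1.3 kcal/mol. Going from electronic energy to free energy (harmonic, 1 atm) at B3LYP-D3(BJ)/def2-SVP in the gas phase moves the barrier, counted from the reactant at its lowest located minimum, by 0.3 kcal/mol, which counts as about the same. Going from electronic energy to free energy (low modes after Grimme, 1 M) at B3LYP-D3(BJ)/def2-SVP in the gas phase moves the barrier, counted from the reactant at its lowest located minimum, by 0.1 kcal/mol, which counts as about the same.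

What changes if the geometries stay as they are and only the electronic method is swapped? With the saddle point and the minima on both sides kept as optimised at B3LYP-D3(BJ)/def2-SVP, the barrier in electronic energy above the reactant at its lowest located minimum in the gas phase comes to 17.8 kcal/mol at B3LYP-D3(BJ)/def2-SVP, 15.0 kcal/mol at B3LYP-D3(BJ)/6-31G(d), 15.5 kcal/mol at ωB97X-D/6-311+G(d,p) and 13.9 kcal/mol at ωB97M-V/def2-TZVP.

How does each of the other methods stand against the one that produced the geometries? Set against B3LYP-D3(BJ)/def2-SVP, B3LYP-D3(BJ)/6-31G(d)//B3LYP-D3(BJ)/def2-SVP lowers the barrier, counted from the reactant at its lowest located minimum, by 2.8 kcal/mol, both in electronic energy in the gas phase. Set against B3LYP-D3(BJ)/def2-SVP, ωB97X-D/6-311+G(d,p)//B3LYP-D3(BJ)/def2-SVP lowers the barrier, counted from the reactant at its lowest located minimum, by 2.3 kcal/mol, both in electronic energy in the gas phase.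

Does a surrounding continuum move the barrier? Going from the gas phase to a conductor-like polarizable continuum model of acetonitrile at B3LYP-D3(BJ)/def2-SVP, in electronic energy, moves the barrier, counted from the reactant at its lowest located minimum, by 0.5 kcal/mol, which counts as about the same, and going from the gas phase to the SMD (solvation model based on density) continuum model of acetonitrile at B3LYP-D3(BJ)/def2-SVP, in electronic energy, moves the barrier, counted from the reactant at its lowest located minimum, by 0.4 kcal/mol, which counts as about the same. With the second solvent, going from the gas phase to a conductor-like polarizable continuum model of toluene at B3LYP-D3(BJ)/def2-SVP, in electronic energy, moves the barrier, counted from the reactant at its lowest located minimum, by 0.3 kcal/mol, which counts as about the same, and going from the gas phase to the SMD (solvation model based on density) continuum model of toluene at B3LYP-D3(BJ)/def2-SVP, in electronic energy, moves the barrier, counted from the reactant at its lowest located minimum, by 0.2 kcal/mol, which counts as about the same.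

Where does the step lead once the ring has closed?

The step has a reaction energy of -39.8 kcal/mol in electronic energy between the minima at the two ends of the path at B3LYP-D3(BJ)/def2-SVP in the gas phase.

The step shows a reaction energy of -51.6 kcal/mol in electronic energy between the minima at the two ends of the path at ωB97M-V/def2-TZVP//B3LYP-D3(BJ)/def2-SVP in the gas phase.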